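`O=c1o[cH:5][c:8](C(F)(F)F)[cH:2][cH:1]1.c1coc([C:9]#[CH:3])n1>>O=C1O[C@H:5]2[C:8](C(F)(F)F)=[CH:2][C@@H:1]1[C:9](c1ncco1)=[CH:3]2`

`O=c1o[cH:5][c:8](C(F)(F)F)[cH:2][cH:1]1.CC(C)(C)[C:9]#[CH:3]>>CC(C)(C)[C:9]1=[CH:3][C@H:5]2OC(=O)[C@@H:1]1[CH:2]=[C:8]2C(F)(F)F`

Read from left to right, both reactions drawn here are of one class: each is a Diels-Alder reaction of a 2-pyrone with an alkyne.

Same in both: the pyrone, a six-membered ring of five carbons and one oxygen, with a carbonyl on a carbon next to that oxygen. Reading round the ring from the oxygen: C5, C8, C2, C1, then the carbonyl carbon. C5, C2 and C1 each carry hydrogen, and C8 carries the trifluoromethyl group. The partner each time is a terminal alkyne, C9 triple-bonded to C3, with hydrogen on C3.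

Two bonds form, in the oxazol-2-yl member and the tert-butyl member alike: C1-C9 and C5-C3. No bond breaks as drawn. C1-C2 and C8-C5 each drop to a single bond, C2-C8 rises to a double bond, and C9-C3 goes from triple to double in the drawing.

The one change is the group on C9. In the oxazol-2-yl member it is an oxazole ring, attached through the carbon between its oxygen and its nitrogen; in the tert-butyl member it is a quaternary carbon with three methyl groups. Either way the group sits directly on an atom that gains a bond.

Each product is a bridged bicyclic lactone. C5 and C1 are the bridgeheads, linked by three two-atom bridges: the ring oxygen with the carbonyl carbon, C8 with C2, and C3 with C9.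

Both levels are asked on one set of geometries, optimised at B3LYP-D3(BJ)/def2-SVP; all barriers here are electronic energies in the gas phase; no lower barrier is named where the two lie within 1.0 kcal/mol; both members' barriers are counted from the separated molecules.

At B3LYP-D3(BJ)/def2-SVP one finds a barrier of 15.7 kcal/mol for the oxazol-2-yl member and of 17.1 kcal/mol for the tert-butyl member; the gap is 1.4 kcal/mol, and the lower barrier is the oxazol-2-yl member's.

At ωB97M-V/def2-TZVP the calculation gives 20.8 kcal/mol for the oxazol-2-yl member and 22.2 kcal/mol for the tert-butyl member, a gap of 1.4 kcal/mol with the oxazol-2-yl member as the lower.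

The barriers move by +5.1 kcal/mol for the oxazol-2-yl member and by +5.1 kcal/mol for the tert-butyl member between B3LYP-D3(BJ)/def2-SVP and ωB97M-V/def2-TZVP: taken as the tert-butyl member's barrier less the oxazol-2-yl member's, the gap is +1.4 kcal/mol before the change and after, no move to the tenth.

With 533 pairs of 315 reactions of this class counted, the same change of level moves a barrier by 4.6 kcal/mol in the median and a pair's gap by 0.6 kcal/mol, sizes without sign; eight of ten gaps move by 1.4 kcal/mol or less; the order that is called at B3LYP-D3(BJ)/def2-SVP, in 344 pairs, stands at ωB97M-V/def2-TZVP in 251, is turned round in 14 and is too close to call in 79; this pair is among those counted.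

For a further pair of this class, the gap at ωB97M-V/def2-TZVP is estimated as the gap at B3LYP-D3(BJ)/def2-SVP, plus or minus 1.4 kcal/mol in eight cases of ten; a barrier by itself moves by 4.6 kcal/mol in the median, at least twice as far as a gap (0.6 kcal/mol); the 1.4 kcal/mol comes from the spread of the gaps' moves and holds nothing of the error of either level.

This pair's gap moves by 0.0 kcal/mol, within the 1.4 kcal/mol that eight of ten keep; the order of the two holds, with the oxazol-2-yl member the lower at B3LYP-D3(BJ)/def2-SVP as at ωB97M-V/def2-TZVP.

How often such an estimate holds was counted on some computed cases of the class; for further cases it may hold less often.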